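The cyclobutyl member is drawn as `C1CC([NH2+:7][BH3-:1])C1.C[C:3](C(F)(F)F)=[O:9]>>C1CC([NH:7][BH2:1])C1.C[C@H:3](C(F)(F)F)[OH:9]`, and the 4-fluorophenyl member as `Fc1ccc([NH2+:7][BH3-:1])cc1.C[C:3](C(F)(F)F)=[O:9]>>Fc1ccc([NH:7][BH2:1])cc1.C[C@@H:3](C(F)(F)F)[OH:9]`. One class holds both reactions shown: taken from left to right as drawn, either one is a transfer of two hydrogens from an amine borane to a carbonyl group.

Both members share one carbonyl partner on the left-hand side, a ketone whose C3 bears a methyl group and a trifluoromethyl group and is doubly bonded to O9. Beside it stands an amine borane, in which N7 carries H7 and the varied group and is bonded to B1, while B1 carries H1 and two further hydrogens. As drawn, N7 has a formal positive charge and B1 a formal negative charge. The right-hand side holds two neutral molecules: an alcohol and a compound in which N7 remains bonded to B1 and neither atom has a formal charge. The right-hand side has two bonds that the left-hand side lacks, H7-O9 and H1-C3. Two bonds are gone, H7-N7 and B1-H1, and C3-O9 drops to a single bond. The cyclobutyl member and the 4-fluorophenyl member differ in the group on N7, an atom with a bond that breaks, and this group stands on N7 on each side of the reaction. In the cyclobutyl member it is a four-membered carbon ring. In the 4-fluorophenyl member it is a six-membered carbon ring whose fluorine stands on the ring carbon opposite the point of attachment.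

A reaction energy is, for both members, the difference between the separate, relaxed molecules of the two sides, left-hand side subtracted from right-hand side; gas phase and electronic energy are common to the four reaction energies; structures are not part of the comparison: reactants and products are those optimised at B3LYP-D3(BJ)/def2-SVP for both levels; lower means more negative or less positive, and a lower member is named only where the two differ by more than 1.0 kcal/mol. At B3LYP/def2-SVP, -27.2 kcal/mol is computed as the reaction energy of the cyclobutyl member, -32.1 kcal/mol as that of the 4-fluorophenyl member, so that the 4-fluorophenyl member lies 4.9 kcal/mol lower. At B3LYP-D3(BJ)/def2-SVP the reaction energy of the cyclobutyl member is -26.4 kcal/mol and that of the 4-fluorophenyl member -31.4 kcal/mol; the 4-fluorophenyl member's reaction energy is the lower of the two, by 5.0 kcal/mol. Run the 4-fluorophenyl member's reaction forwards and the cyclobutyl member's backwards, on paper: the energy of that exchange is the 4-fluorophenyl member's reaction energy less the cyclobutyl member's. From B3LYP/def2-SVP to B3LYP-D3(BJ)/def2-SVP, +0.8 kcal/mol is the shift of the cyclobutyl member's reaction energy and +0.7 kcal/mol that of the 4-fluorophenyl member's; the difference between the two changes by 0.1 kcal/mol, from -4.9 kcal/mol to -5.0 kcal/mol. In this class, where 275 pairs of 255 reactions are counted, by size, reaction energies shift by 0.5 kcal/mol in the median and differences change by 0.3 kcal/mol; eight in ten differences change by no more than 0.6 kcal/mol; ranking is possible at B3LYP/def2-SVP for 204 pairs: at B3LYP-D3(BJ)/def2-SVP the ranking comes out the same in 189, opposite in none, too close to call in 15; this pair is one of the pairs counted for the class. In the case of one more pair from this class, take the difference as it stands at B3LYP/def2-SVP and use that value at B3LYP-D3(BJ)/def2-SVP: eight pairs out of ten stay within 0.6 kcal/mol; of the 204 ranked pairs the ranking survives in 189; single reaction energies are shifted more, but less than twice as much: 0.5 kcal/mol against 0.3 kcal/mol in the median; what is measured is the change of level, not the error of either level. Carried over unchanged, this pair's difference would be off by 0.1 kcal/mol, within the 0.6 kcal/mol allowed; the 4-fluorophenyl member stays the lower member, at B3LYP/def2-SVP and at B3LYP-D3(BJ)/def2-SVP.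

How often such an estimate holds was counted on some computed cases of the class; for further cases it may hold less often.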